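`NC(=O)[N@H+:3]([O-:8])[CH2:6]O`

Student: If a paper quotes a barrier for this rearrangement, how much does that number depend on the level at which it was evaluated?

Tutor: Let us begin with the bonds. C6-N3 breaks and C6-O8 forms, and no other bond between heavy atoms is touched. Here is the whole step with its labels: `NC(=O)[N@H+:3]([O-:8])[CH2:6]O>>NC(=O)[NH:3][O:8][CH2:6]O`. In the reactant `NC(=O)[N@H+:3]([O-:8])[CH2:6]O`, N3 carries a formal positive charge and holds four partners: the carbonyl carbon of the urea part, a hydrogen, the negatively charged O8, and C6, the methylene carbon that also bears a hydroxyl group. In the product `NC(=O)[NH:3][O:8][CH2:6]O`, C6 sits on O8, the formal charges are gone, and N3 keeps its hydrogen, its carbonyl carbon and O8. So the hydroxymethyl group moves from the nitrogen to the oxygen next door, and O8 stays bonded to N3 throughout.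

Now to your question. The saddle point and the minima on both sides of it were optimised once, at B3LYP-D3(BJ)/def2-SVP in the gas phase. Every other level was then applied to those same structures as single points. What does a migration between two neighbouring atoms cost, and what does the step return once the charges are gone? How does the barrier differ when another level evaluates the same structures?

A convention comes before any energy: unless something else is named, an energy here is an electronic energy at B3LYP-D3(BJ)/def2-SVP in the gas phase, and a barrier is counted from the minimum at the reactant end of the path. For the migration of C6 the calculation finds a 51.0 kcal/mol barrier in electronic energy above the minimum at the reactant end of the path at B3LYP-D3(BJ)/def2-SVP in the gas phase. Between the two ends of the path it yields a reaction energy in electronic energy between the minima at the two ends of the path at B3LYP-D3(BJ)/def2-SVP in the gas phase that comes to -16.0 kcal/mol.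

Take the closest relative by name next, the one that lacks the dispersion term. There the climb comes out as a 50.4 kcal/mol barrier in electronic energy above the minimum at the reactant end of the path at B3LYP/def2-SVP//B3LYP-D3(BJ)/def2-SVP in the gas phase. As for the term itself, at B3LYP-D3(BJ)/def2-SVP, in electronic energy, the D3(BJ) dispersion term moves the barrier, counted from the minimum at the reactant end of the path, by 0.6 kcal/mol, which counts as about the same. The accompanying single points show a reaction energy in electronic energy between the minima at the two ends of the path at B3LYP/def2-SVP//B3LYP-D3(BJ)/def2-SVP in the gas phase that comes to -17.0 kcal/mol.

Then come the two levels with the triple-zeta basis set. One of them assigns the step a 54.0 kcal/mol barrier in electronic energy above the minimum at the reactant end of the path at M06-2X/def2-TZVP//B3LYP-D3(BJ)/def2-SVP in the gas phase. Set against the geometry's own level, in electronic energy in the gas phase, the change from B3LYP-D3(BJ)/def2-SVP to M06-2X/def2-TZVP//B3LYP-D3(BJ)/def2-SVP raises the barrier, counted from the minimum at the reactant end of the path, by 3.0 kcal/mol. For the two ends of the path, this level has a reaction energy in electronic energy between the minima at the two ends of the path at M06-2X/def2-TZVP//B3LYP-D3(BJ)/def2-SVP in the gas phase that comes to -16.0 kcal/mol.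

The remaining level returns a 51.6 kcal/mol barrier in electronic energy above the minimum at the reactant end of the path at ωB97M-V/def2-TZVP//B3LYP-D3(BJ)/def2-SVP in the gas phase. Its single points on the two minima lead to a reaction energy in electronic energy between the minima at the two ends of the path at ωB97M-V/def2-TZVP//B3LYP-D3(BJ)/def2-SVP in the gas phase that comes to -15.4 kcal/mol. And for the shift you asked about, in electronic energy in the gas phase, the change from B3LYP-D3(BJ)/def2-SVP to ωB97M-V/def2-TZVP//B3LYP-D3(BJ)/def2-SVP moves the barrier, counted from the minimum at the reactant end of the path, by 0.6 kcal/mol, which counts as about the same.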